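Student: What happens when the aryl radical in this molecule meets its allyl group, and how large is the barrier?

Tutor: Let us begin with the drawing: `[C@@H]12OC(=O)[C@]3(C)CC[C@@H]4C[C@@]4([C@@H]32)c2c([c:9]c(C)cc2[C@@H]1O)OC[CH:7]=[CH2:2]>>c12[c:9](c(C)cc3[C@@H]([C@@H]4[C@H]5[C@]6(c13)[C@H](CC[C@@]5(C)C(O4)=O)C6)O)[C@H:7]([CH2:2])CO2` Look at the left side. C9 is a ring carbon that carries the unpaired electron and no hydrogen. One ring neighbour of C9 bears the methyl group, and the other bears the ether oxygen. That oxygen holds a methylene group, and the methylene group holds C7. C7 carries one hydrogen and is double-bonded to C2, the terminal carbon, which carries two. On the right side, C7 is bonded to C9, and C2 is a methylene end with the unpaired electron. The change drawn is an attack of an aryl radical on an allyl group that makes a five-membered ring. The new bond is C7-C9, and C2-C7 turns into a single bond.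

That leaves some open questions. How close are C7 and C9 at the saddle? How much does the double bond differ there from the one on the left side of the drawing? And what does the geometry look like on the right side?

For the double bond, the computation finds C2-C7 at 1.32 Å in the path's first minimum. The saddle point shows C7-C9 measuring 2.34 Å at the saddle point, alongside C2-C7 at 1.34 Å in the transition structure. The optimised structure on the right side of the drawing has C7-C9 of length 1.52 Å at the path's product end, alongside C2-C7 at 1.48 Å at the product end.

Now for the energy: how high is the barrier, and where does the step end? For the numbers that answer this, values are gas-phase electronic energy, measured from the path's first minimum. Energies and geometries come from OrbMol v2, a neural network potential. The calculation yields a barrier that comes to 2.3 kcal/mol. For the whole step, it gives a reaction energy of -35.0 kcal/mol between the path's two minima. The path was traced from a single initial conformer. The potential mimics ωB97M-V/def2-TZVPD.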